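`C=C/[CH:2]=[N+:4](\C)[CH2-:9].C[Se][CH:7]=[CH2:8]>>C=C[C@@H:2]1[N:4](C)[CH2:9][CH2:8][C@H:7]1[Se]C`

`C/[N+:4]([CH2-:9])=[CH:2]\[C:3](C)=O.C[Se][CH:7]=[CH2:8]>>C[Se][C@H:7]1[C@H:2]([C:3](C)=O)[N:4](C)[CH2:9][CH2:8]1`

The two reactions shown share their class: either one, taken from left to right as drawn, is a 1,3-dipolar cycloaddition of an azomethine ylide to an alkene.

Notes to self: the vinyl member and the acetyl member share their alkene, the one carrying the methylseleno group on C7, with C8 as its methylene end, and both use the stretch C2, N4, C9 of the ylide. On the left-hand side of each stand two separate molecules: that alkene and an ylide drawn with a C2-N4 double bond, a positive charge on N4 and a negative charge on C9, itself a methylene end. On the right-hand side of each stands one neutral molecule, a five-membered ring of C2, C7, C8, C9 and N4. Two bonds are new there: C2-C7 and C9-C8. C7-C8 drops to a single bond, and so, as drawn, does C2-N4; the formal charges on N4 and C9 are gone. No connection between atoms is lost. The one changed group is the substituent on C2: a vinyl group in the vinyl member, an acetyl group in the acetyl member, bonded through its carbonyl carbon C3. That group sits directly on an atom whose bonds change: on the left on the doubly bonded ylide carbon C2, on the right on the ring carbon C2, joined to N4 and C7.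

The four numbers rest on the structures optimised in the gas phase; the level B3LYP-D3(BJ)/def2-SVP and electronic energy are common to the four reaction energies; reaction energies are ranked with their signs, the more negative being the lower, and not ranked at 1.0 kcal/mol or less apart; either member's reaction energy is a difference between the separate, relaxed molecules of the two sides: right-hand side less left-hand side.

Taken in the gas phase, the reaction energy is -60.5 kcal/mol in the vinyl member's case and -52.3 kcal/mol in the acetyl member's; the difference comes to 8.2 kcal/mol, and the lower value belongs to the vinyl member.

The vinyl member's reaction energy in a conductor-like polarizable continuum model of toluene amounts to -58.5 kcal/mol, the acetyl member's to -50.8 kcal/mol, so that the vinyl member lies 7.7 kcal/mol lower.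

The difference, the acetyl member's reaction energy less the vinyl member's, is itself a reaction energy: that of a formal exchange, the acetyl member's reaction run forwards and the vinyl member's run backwards.

On going from the gas phase to the conductor-like model of toluene the reaction energy of the vinyl member shifts by +2.0 kcal/mol, the one of the acetyl member by +1.5 kcal/mol; the difference between the two changes by 0.5 kcal/mol, from +8.2 kcal/mol to +7.7 kcal/mol.

From 354 reactions of this class 381 pairs were formed and counted: by size, reaction energies shift by 2.3 kcal/mol in the median and differences change by 0.3 kcal/mol; eight in ten differences change by no more than 0.5 kcal/mol; of 298 pairs with a lower member in the gas phase, that member is still the lower in the conductor-like model of toluene in 288, the other one in none, and the call is too close in 10; this pair is part of that count.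

In the case of one more pair from this class, carry the difference in the gas phase over unchanged; eight times out of ten the difference in the conductor-like model of toluene lies within 0.5 kcal/mol of that; in 288 of the 298 ranked pairs the lower member stays the same; single reaction energies are shifted at least twice as much, 2.3 kcal/mol against 0.3 kcal/mol in the median; the 0.5 kcal/mol reflects how the differences scatter, not how accurate the continuum model is.

For this pair the rule is off by 0.5 kcal/mol, a miss within the 0.5 kcal/mol that covers eight pairs in ten; the ranking is the same both times: the vinyl member lies lower in the gas phase and in the conductor-like model of toluene.

How often such an estimate holds was counted on some computed cases of the class; for further cases it may hold less often.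

With the geometries unchanged, a better level, ωB97M-V/def2-TZVP, gives gas-phase reaction energies of -69.6 kcal/mol for the vinyl member and -59.9 kcal/mol for the acetyl member.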